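The 1,3-dioxolan-2-yl member: `C/[CH:7]=[CH:2]/[CH2:1][B-:3](F)(F)[N+:8](C1OCCO1)=[CH2:6]>>C[C@H:7]([CH2:6][N:8](C1OCCO1)[B:3](F)F)[CH:2]=[CH2:1]`

The isopropyl member: `CC(C)[N+:8](=[CH2:6])[B-:3](F)(F)[CH2:1]/[CH:2]=[CH:7]/C>>CC(C)[N:8]([CH2:6][C@H:7](C)[CH:2]=[CH2:1])[B:3](F)F`

One class holds both reactions shown: taken from left to right as drawn, either one is a transfer of the allyl group from boron to the imine carbon within the adduct of an allylborane with an imine, over a ring of six, giving an aminoborane.

Single change between the two: the group on N8, a 1,3-dioxolan-2-yl ring in the one member and an isopropyl group in the other. The bond changes are the same in both, so I note them once. Left-hand side: N8 has a positive formal charge and a double bond to the methylene carbon C6. It is also bonded to B3, which has a negative formal charge, two fluorines and the chain C1, C2, C7, with C2 and C7 doubly bonded and a methyl group on C7. Right-hand side: an aminoborane, with both formal charges gone. C7-C6 is a new bond and C1-B3 is lost. C2-C1 rises to a double bond, C7-C2 drops to a single bond, and N8-C6 drops to a single bond. C7 ends up carrying the methyl group, C6 and the vinyl end C2, C1. The changed group sits directly on N8 on each side, attached through the ring carbon between the two oxygens in the one member and through the central carbon of the isopropyl group in the other. That places it on the atom next to C6 and B3.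

Lower means more negative or less positive, and a lower member is named only where the two differ by more than 1.0 kcal/mol; at neither level is a structure relaxed again: reactants and products stand as optimised at B3LYP-D3(BJ)/def2-SVP; the four reaction energies are electronic energies, computed for the gas phase; right-hand side less left-hand side, taken between the reactant and the product, each at its lowest located minimum: that is either member's reaction energy.

The 1,3-dioxolan-2-yl member's reaction energy at B3LYP/def2-SVP amounts to -27.2 kcal/mol, the isopropyl member's to -22.1 kcal/mol, so that the 1,3-dioxolan-2-yl member lies 5.1 kcal/mol lower.

For the reaction energy at B3LYP-D3(BJ)/def2-SVP the calculation returns -27.5 kcal/mol for the 1,3-dioxolan-2-yl member and -22.3 kcal/mol for the isopropyl member; the difference comes to 5.2 kcal/mol, and the lower value belongs to the 1,3-dioxolan-2-yl member.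

The difference, the isopropyl member's reaction energy less the 1,3-dioxolan-2-yl member's, is itself a reaction energy: that of a formal exchange, the isopropyl member's reaction run forwards and the 1,3-dioxolan-2-yl member's run backwards.

On going from B3LYP/def2-SVP to B3LYP-D3(BJ)/def2-SVP the reaction energy of the 1,3-dioxolan-2-yl member shifts by -0.3 kcal/mol, the one of the isopropyl member by -0.2 kcal/mol; the difference reads +5.1 kcal/mol at B3LYP/def2-SVP and +5.2 kcal/mol at B3LYP-D3(BJ)/def2-SVP and so changes by 0.1 kcal/mol.

For this class the count runs over 182 pairs, which draw on 134 reactions: signs aside, the median is 0.6 kcal/mol for a reaction energy's shift and 0.6 kcal/mol for a difference's change, and 1.5 kcal/mol bounds the change in eight pairs out of ten; of 123 pairs with a lower member at B3LYP/def2-SVP, that member is still the lower at B3LYP-D3(BJ)/def2-SVP in 85, the other one in 3, and the call is too close in 35; this pair is one of the pairs counted for the class.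

On a further pair from this class, no correction is applied: the difference at B3LYP/def2-SVP is taken over at B3LYP-D3(BJ)/def2-SVP, and eight times out of ten that misses by 1.5 kcal/mol or less; the ranking is kept in 85 of 123 ranked pairs; in this class one reaction energy alone shifts no more than a difference changes: 0.6 kcal/mol against 0.6 kcal/mol in the median; the counts compare one setting with the other and give no verdict on either level.

Carried over unchanged, this pair's difference would be off by 0.1 kcal/mol, within the 1.5 kcal/mol allowed; and the 1,3-dioxolan-2-yl member keeps the lower reaction energy from B3LYP/def2-SVP to B3LYP-D3(BJ)/def2-SVP.

How often such an estimate holds was counted on some computed cases of the class; for further cases it may hold less often.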